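`CCOC(=O)[C:4]#[N+:2][N-:5]C.CN(C)[C:9]#[N:3]`

I start with a ring of five atoms: C4, N2, N5, C9 and N3. The reaction as drawn is `CCOC(=O)[C:4]#[N+:2][N-:5]C.CN(C)[C:9]#[N:3]>>CCOC(=O)[c:4]1[n:2][n:5](C)[c:9](N(C)C)[n:3]1`. The step drawn here, read from left to right, is a 1,3-dipolar cycloaddition of a nitrile imine to a cyano group.

I read the left side. In `CCOC(=O)[C:4]#[N+:2][N-:5]C`, C4 carries the ester group and is triple-bonded to N2. N2 bears the formal plus charge. N2 is joined to N5, which bears the formal minus charge and a methyl group. That is a chain of three atoms: C4, N2, N5. In `CN(C)[C:9]#[N:3]`, C9 carries the dimethylamino group and is triple-bonded to N3. That is a unit of two atoms.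

Now the right side, `CCOC(=O)[c:4]1[n:3][c:9](N(C)C)[n:5](C)[n:2]1`. The chain and the unit have closed up into a ring of three nitrogens and two carbons. C4 keeps the ester group. N5 keeps its methyl group. C9 keeps the dimethylamino group.

I write down what has to happen. Two bonds form: C4-N3 and N5-C9. C4-N3 joins the carbon with the ester group to the nitrogen of the cyano group. N5-C9 joins the methylated nitrogen to the carbon of the cyano group. C4-N2, N2-N5 and N3-C9 stay in the ring as bonds. No atom is lost.

Three things are open for me: where the transition state lies, how high it stands, and how the two new bonds change along the way. I fix the terms. The setting, unless another is named: electronic energy, B3LYP-D3(BJ)/def2-SVP, the gas phase, with a barrier measured from the complex of the two partners. Charges are IAO charges and bond orders are Wiberg bond orders in the IAO basis.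

Where does the transition state lie? The transition state lies at 16% of the stretch of the path in which the bonds change. How high does it stand? The calculation gives a barrier of 12.1 kcal/mol at B3LYP-D3(BJ)/def2-SVP in the gas phase, in electronic energy, above the complex of the two partners. Beside it I set a barrier of 14.2 kcal/mol at ωB97M-V/def2-TZVP//B3LYP-D3(BJ)/def2-SVP in the gas phase, in electronic energy, above the complex of the two partners.

How far have the forming bonds moved at that saddle point? The two forming bonds have made 14% of their change in bond order at the transition state, on average: by that measure (under 40% early, over 60% late) it is early; where it lies on the way, in per cent of the stretch, is another measure. Which of C4-N3 and N5-C9 has come further there? At the transition state, N5-C9 is less advanced than C4-N3.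

I keep my eye on C4-N3 and N5-C9 as the path goes on. 24% into the stretch of the path in which the bonds change, the electronic energy at B3LYP-D3(BJ)/def2-SVP in the gas phase stands at 10.5 kcal/mol above the complex of the two partners; C4-N3 is 1.85 Å long (bond order 0.49), N5-C9 is 2.73 Å long (0.09).

Do the two bonds change together or one after the other? Along the path N5-C9 lags behind C4-N3. Where does each bond reach the midpoint of its change? C4-N3 is half changed at 29% of the stretch of the path in which the bonds change; N5-C9 is half changed at 78% of that stretch. The path runs in two stages through a single transition state, with no minimum between them.

I check C4-N3 and N5-C9 once more. 100% into the stretch of the path in which the bonds change, the electronic energy at B3LYP-D3(BJ)/def2-SVP in the gas phase stands at 52.4 kcal/mol below the complex of the two partners; C4-N3 is 1.36 Å long (bond order 1.27), N5-C9 is 1.50 Å long (1.10). At 100% of that stretch the path is not yet at its end: the energy there lies 21.2 kcal/mol above the minimum at the product end of the path. For the whole step I note a -73.6 kcal/mol reaction energy at B3LYP-D3(BJ)/def2-SVP in the gas phase, in electronic energy, between the minima at the two ends of the path.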